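Which bonds have to be made and broken, named by their atom labels, in the step `C[C:7]#[N+:9][CH2-:8].CN(C)[CH:3]=[CH2:2]>>CN(C)[C@@H:3]1[C:7](C)=[N:9][CH2:8][CH2:2]1`?

As drawn, from left to right, this step is a 1,3-dipolar cycloaddition of a nitrile ylide to an alkene.

Two bonds form, C7-C3 and C8-C2, and no bond breaks as drawn. C3-C2 drops to a single bond.

The ylide is a linear run of three atoms as drawn: C7, N9 and C8. C7 bears a methyl group and has a triple bond to N9. N9 carries the formal positive charge and has a single bond to C8. C8 is a methylene end with two hydrogens, and it carries the formal negative charge. The two ends of this run, C7 and C8, each take a new bond, while N9 takes none.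

The alkene has its double bond between C3 and C2. C3 bears one hydrogen and a dimethylamino group, attached through the nitrogen of that group. C2 is a methylene end with two hydrogens. The drawn pairing joins the carbon with the dimethylamino group to the carbon with the methyl group, and it joins the two methylene ends, C8 and C2, to each other. The opposite pairing, C7 with C2 and C8 with C3, is a different step and is not the one drawn here. The methyl groups on the amine nitrogen stand outside the bonds that change.

The product is a five-membered ring through C3, C7, N9, C8 and C2, and it carries no formal charge. C7 now has the methyl group and a double bond to N9. C3 is a stereocentre with its hydrogen and the dimethylamino group, and C8 and C2 are ring methylene groups.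

The geometries come from B3LYP-D3(BJ)/def2-SVP; the barriers, electronic energies in the gas phase, count from the separated molecules.

Between B3LYP-D3(BJ)/def2-SVP and ωB97M-V/def2-TZVP this step's barrier moves by +2.3 kcal/mol: from 9.0 kcal/mol to 11.3 kcal/mol.

The 104 steps of its class computed alike show +2.7 kcal/mol in the median for that change, eight of ten between +2.2 kcal/mol and +3.2 kcal/mol: this step lies inside that span.

For a next step of this class computed alike: add the class's median to the barrier at B3LYP-D3(BJ)/def2-SVP and allow for 0.5 kcal/mol: in eight of ten or more of these steps the sum lay that near the barrier at ωB97M-V/def2-TZVP.

For this step the sum is 11.7 kcal/mol and the barrier at ωB97M-V/def2-TZVP 11.3 kcal/mol: 0.4 kcal/mol apart, within the allowance; taken as it is, the barrier at B3LYP-D3(BJ)/def2-SVP misses that at ωB97M-V/def2-TZVP by 2.3 kcal/mol; this step is itself among the 104 steps counted.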